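`C[N+:1]([C-:8](c1ccccc1F)[CH:9]=[CH2:3])=[CH2:4]>>C[N:1]1[C:8](c2ccccc2F)=[CH:9][CH2:3][CH2:4]1`

`CC(C)(C)[C-:8]([CH:9]=[CH2:3])[N+:1](C)=[CH2:4]>>CC(C)(C)[C:8]1=[CH:9][CH2:3][CH2:4][N:1]1C`

The two reactions shown share their class: either one, taken from left to right as drawn, is a 1,5-electrocyclisation of a C-vinyl azomethine ylide.

One group is changed between the two reactions, the one on C8. The 2-fluorophenyl member has a benzene ring there, with fluorine on the ring carbon next to the point of attachment; the tert-butyl member has a carbon bearing three methyl groups. The left-hand side of each reaction is an open chain. N1 carries a formal plus charge, a methyl group and a double bond to the methylene carbon C4. N1 is also bonded to C8, which carries a formal minus charge and the vinyl unit made of C9 and C3. The right-hand side of each reaction is a neutral five-membered ring with one nitrogen and four carbons. Its ring atoms are N1, C8, C9, C3 and C4. The right-hand side has one new bond, C4-C3. C8-C9 rises to a double bond. N1-C4 drops to a single bond, and C9-C3 drops to a single bond. The formal charges on N1 and C8 are gone. On both sides the changed group sits directly on C8, an atom whose bonds change. In the 2-fluorophenyl member the fluorine stands three bonds away from C8.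

Which member has the lower, that is the more negative, reaction energy is said only for differences above 1.0 kcal/mol; the four reaction energies are computed at B3LYP-D3(BJ)/def2-SVP for the gas phase; either member's reaction energy is a difference between the reactant and the product, each at its lowest located minimum: right-hand side less left-hand side; reactants and products keep the structures optimised at B3LYP-D3(BJ)/def2-SVP, where their harmonic frequencies are computed as well; each free energy is that of ideal gases at 1 atm and 298.15 K.

In electronic energy the 2-fluorophenyl member shows a reaction energy of -36.6 kcal/mol, the tert-butyl member one of -46.7 kcal/mol: the tert-butyl member is lower in reaction energy by 10.1 kcal/mol.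

In free energy, -34.1 kcal/mol is computed as the reaction energy of the 2-fluorophenyl member, -43.7 kcal/mol as that of the tert-butyl member, so that the tert-butyl member lies 9.6 kcal/mol lower.

The difference, the tert-butyl member's reaction energy less the 2-fluorophenyl member's, is itself a reaction energy: that of a formal exchange, the tert-butyl member's reaction run forwards and the 2-fluorophenyl member's run backwards.

As the kind of energy changes, the 2-fluorophenyl member's reaction energy shifts by +2.5 kcal/mol, the tert-butyl member's by +3.0 kcal/mol; that takes the difference from -10.1 kcal/mol to -9.6 kcal/mol: a change of 0.5 kcal/mol.

For 122 pairs from 78 reactions of the class, the median sizes are 2.7 kcal/mol for the shift of a reaction energy and 0.3 kcal/mol for the change of a difference; in eight pairs out of ten the change stays at 0.9 kcal/mol or less; 107 pairs can be ranked in electronic energy, and in free energy the ranking is unchanged in 100, reversed in none and lost, as too close, in 7; this pair was itself counted.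

Given a further pair from this class, take the difference as it stands in electronic energy and use that value in free energy: eight pairs out of ten stay within 0.9 kcal/mol; in 100 of the 107 ranked pairs the lower member stays the same; single reaction energies are shifted at least twice as much, 2.7 kcal/mol against 0.3 kcal/mol in the median; what is measured is the change of the kind of energy, not the error of the harmonic treatment.

This pair's own difference changes by 0.5 kcal/mol between the two settings, within the rule's 0.9 kcal/mol; in electronic energy as in free energy, the lower reaction energy belongs to the tert-butyl member.

How often such an estimate holds was counted on some computed cases of the class; for further cases it may hold less often.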